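Let us begin at the reactant end of the path and look at what is drawn: `CCO[C:5]1=[C:7](OC)[CH2:8][S:2](=O)(=O)[CH2:9]1>>CCO[C:5]([C:7](OC)=[CH2:8])=[CH2:9].O=[S:2]=O`. On the left you have one molecule, a ring of five atoms. What sits in that ring? One sulfur, which carries two oxygens, and four carbons. Read the labels round it: S2 is bonded to the methylene carbons C8 and C9, C8 is bonded to C7, C9 is bonded to C5, and C5 and C7 are joined by the double bond of the ring. C5 carries the ethoxy group and C7 carries the methoxy group. On the right you have two molecules: an open chain of four carbons with two double bonds, which still carries both of those groups, and sulfur dioxide. The step drawn here, read from left to right, is a cheletropic loss of sulfur dioxide from a 3-sulfolene to a diene.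

Now count what has to change. C8-S2 and C9-S2 break, and with them the sulfur leaves, taking both of its oxygens along. C8-C7 rises to a double bond, C5-C9 rises to a double bond, and C7-C5 drops to a single bond. The ethoxy and methoxy groups stay as drawn. Look again at the two methylene carbons. C8 stands next to the carbon with the methoxy group, and C9 stands next to the carbon with the ethoxy group.

That leaves you with three questions. How many stages does the path have? Where does the transition state lie, and how high is it? And do the two bonds to sulfur change together or one after the other? The drawing cannot tell you, so we walk along the path.

First we need a scale. What follows is electronic energy at B3LYP-D3(BJ)/def2-SVP in the gas phase wherever nothing else is named, with each barrier counted from the minimum at the reactant end of the path. The bond orders are of Wiberg's kind, in the IAO basis and the charges are IAO charges. At each point you want to look at two things: the height of the energy, and the length and bond order of each of the two bonds to sulfur. Start with the sulfur still held in the ring. 1% into the stretch of the path in which the bonds change, the electronic energy at B3LYP-D3(BJ)/def2-SVP in the gas phase stands at 4.9 kcal/mol above the minimum at the reactant end of the path; C8-S2 is 1.85 Å long (bond order 0.72), C9-S2 is 1.88 Å long (0.71).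

How many stages are there, then? The path has a single stage. Where is the top of the climb? The transition state lies at 47% of the stretch of the path in which the bonds change, and judged by how far the bond changes have come, the transition state is central. And how high is that top? The climb comes out as a 16.7 kcal/mol barrier in electronic energy above the minimum at the reactant end of the path at B3LYP-D3(BJ)/def2-SVP in the gas phase, and beside it stands a 32.0 kcal/mol barrier in electronic energy above the minimum at the reactant end of the path at ωB97M-V/def2-TZVP//B3LYP-D3(BJ)/def2-SVP in the gas phase.

Now turn back to the sulfur and see how far its two carbons stand from it at the next point. 50% into the stretch of the path in which the bonds change, the electronic energy at B3LYP-D3(BJ)/def2-SVP in the gas phase stands at 16.5 kcal/mol above the minimum at the reactant end of the path; C8-S2 is 2.09 Å long (bond order 0.49), C9-S2 is 2.41 Å long (0.30). The point at 50% of that stretch is not the path's end: its energy stands 20.7 kcal/mol above the minimum at the product end of the path. The step has a -4.2 kcal/mol reaction energy in electronic energy between the minima at the two ends of the path at B3LYP-D3(BJ)/def2-SVP in the gas phase.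

And what of the order of the two bonds to sulfur? C9-S2 is further along than C8-S2 at the transition state. C9-S2 is half changed at 42% of the stretch of the path in which the bonds change, and C8-S2 is half changed at 57% of that stretch. A basis as small as def2-SVP describes oxidised sulfur poorly. B3LYP-D3(BJ)/def2-SVP puts this step's reaction energy too low: on the same geometries ωB97M-V/def2-TZVP gives +10.5 kcal/mol. In electronic energy the step is therefore uphill, not downhill.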